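The reactant side holds two molecules, `N#CC[N:5]=[N+:6]=[N-:2]` and `CC(=O)N[C:9](C)=[CH2:8]`. One is an azide whose inner nitrogen carries a cyanomethyl group; the other is an alkene with a terminal methylene end, whose substituted carbon bears a methyl group and an acetamide nitrogen. The product `CC(=O)N[C@@:9]1(C)[N:5](CC#N)[N:6]=[N:2][CH2:8]1` is a ring of five atoms with a nitrogen-nitrogen double bond. Two bonds form: N5-C9 and N2-C8. In the calculation the reactant end of the path is one complex in which the two partners lie side by side.

Bond by bond, the Wiberg order (IAO basis, at B3LYP-D3(BJ)/def2-SVP) at the reactant end of the path, then at the transition state, then at the product end: N5-C9 0.00, 0.24, 0.93; N2-C8 0.00, 0.42, 1.00; N5-N6 1.51, 1.39, 1.13; C9-C8 1.85, 1.45, 0.97; N6-N2 2.33, 2.05, 1.82. N2-C8 joins the terminal azide nitrogen to the methylene end of the alkene, while N5-C9 joins the cyanomethyl-bearing nitrogen to the carbon that holds the methyl and acetamide groups; among the bonds that form or break the one furthest along at the transition state is N2-C8, which forms, at 42% of its change in bond order; the one least far along is N5-C9, which forms, at 26%. A synchronicity of 1 would mean that the bonds that form or break (N5-C9 and N2-C8) have all gone through the same share of their change in bond order at the transition state; it is 0.76, and the bonds that only change their order are not counted in it. The transition state has a single imaginary frequency of 353i cm-1; of the stretching of the two forming bonds in that mode N2-C8 makes up the largest share, 68%.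

Again reactant end, transition state, product end of the path: the labelled atoms' IAO charges, at B3LYP-D3(BJ)/def2-SVP, in e: N5 -0.29, -0.26, -0.13; N6 0.33, 0.16, -0.03; N2 -0.16, -0.15, -0.18; C9 0.13, 0.17, 0.20; C8 -0.36, -0.31, -0.18. N6 is the central nitrogen of the azide, drawn with a positive formal charge between its two nitrogen neighbours and drawn neutral in the ring of the product; the largest shift toward negative charge among the labelled atoms on the way to the transition state is N6's: 0.17 e. Added up over the changing bonds that end at one atom, the Wiberg orders at the reactant end of the path, at the transition state and at the product end come to: N6 (N5-N6 and N6-N2): 3.84, 3.44, 2.95, at the transition state neither lowest nor highest by as much as 0.10. For the closure of the ring from the azide and the alkene the calculation gives a barrier of 13.7 kcal/mol in electronic energy above the separated molecules at ωB97M-V/def2-TZVP//B3LYP-D3(BJ)/def2-SVP in the gas phase.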